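`COC[C@@H:2]1[CH:7]=[C:1](C(F)(F)F)[O:9]1>>COC/[CH:2]=[CH:7]/[C:1](C(F)(F)F)=[O:9]`

`FC(F)(F)[C:1]1=[CH:7][C@@H:2](C2CC2)[O:9]1>>FC(F)(F)[C:1](/[CH:7]=[CH:2]/C1CC1)=[O:9]`

Read from left to right, both reactions drawn here are of one class: each is a four-electron ring opening of a 2H-oxete.

The two structures differ at one position: the methoxymethyl member carries a methoxymethyl group on C2, and the cyclopropyl member carries a cyclopropyl group on that atom. Each reactant is a four-membered ring of three carbon atoms and one oxygen atom, with one carbon-carbon double bond in the ring. In both members the ring runs from O9 to C1, from C1 to C7, from C7 to C2 and from C2 back to O9. C1 and C7 share the ring double bond, and C1 bears a trifluoromethyl group. C2 is the saturated ring carbon, with one hydrogen and the varied group. The varied group thus sits directly on a reacting atom. In both reactions one ring bond breaks, O9-C2, and no bond forms. C1-C7 drops to a single bond, C7-C2 rises to a double bond, and O9-C1 rises to a double bond. Each product is an open chain: a trifluoromethyl ketone with its carbonyl at C1, joined through C7 to a double bond drawn trans, with the varied group on C2.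

For either member a barrier is the height above the reactant at its lowest located minimum; a gap is called only where it is larger than 1.0 kcal/mol; both kinds of energy are asked on one set of geometries, optimised at B3LYP-D3(BJ)/def2-SVP, with the harmonic frequencies from there; all barriers here come from one level, B3LYP-D3(BJ)/def2-SVP, in the gas phase; 298.15 K and 1 atm, ideal gas, are the conditions of the free energies. In electronic energy the barrier is 22.4 kcal/mol for the methoxymethyl member and 17.5 kcal/mol for the cyclopropyl member; the cyclopropyl member's is the lower by 4.9 kcal/mol. In free energy, the methoxymethyl member has a barrier of 20.2 kcal/mol and the cyclopropyl member one of 15.9 kcal/mol, a gap of 4.3 kcal/mol with the cyclopropyl member as the lower. The barriers move by -2.2 kcal/mol for the methoxymethyl member and by -1.6 kcal/mol for the cyclopropyl member between electronic energy and free energy; with its sign, as the cyclopropyl member's barrier less the methoxymethyl member's, the gap reads -4.9 kcal/mol and then -4.3 kcal/mol: a move of 0.6 kcal/mol. With 368 pairs of 264 reactions of this class counted, barriers move by 1.9 kcal/mol in the median, gaps by 0.4 kcal/mol, each taken without its sign; in eight of ten pairs the gap moves by 1.0 kcal/mol at most; among the 296 pairs with a called gap in electronic energy the order is the same in free energy for 282, the other way round for none and too close to call for 14; this pair is one of those counted. If a further pair of this class is in question, the gap in free energy is estimated as the gap in electronic energy, plus or minus 1.0 kcal/mol in eight cases of ten; a single barrier is another matter: its median move, 1.9 kcal/mol, is at least twice the gap's, 0.4 kcal/mol; none of these numbers says how accurate the harmonic treatment is. The gap of this pair moves by 0.6 kcal/mol, which lies within the 1.0 kcal/mol of eight in ten; the order of the two holds, with the cyclopropyl member the lower in electronic energy as in free energy.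

How often such an estimate holds was counted on some computed cases of the class; for further cases it may hold less often.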